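Note to self: start at the reactant end of the path, where every bond is still as drawn and nothing has begun to change. The molecule there is `CCC(=O)C[c:6]1[n:1][n:3][n:7](C)[n:8]1`. Drawn through to the other end, the step is `CCC(=O)C[c:6]1[n:1][n:3][n:7](C)[n:8]1>>CCC(=O)C[C:6]#[N+:8][N-:7]C.[N:1]#[N:3]`. The step drawn here, read from left to right, is a loss of dinitrogen from a 2,5-disubstituted tetrazole to a nitrile imine.

Now the atoms, one at a time, read straight off the drawing. The ring has five atoms: going round, C6, N1, N3, N7, N8, and back to C6. C6 is the one carbon in it, and the other four are nitrogens. Two ring atoms carry a group. C6 bears a methylene group, and that methylene is joined to the carbonyl carbon of a ketone whose other side is an ethyl group. N7 bears a methyl group. N1, N3 and N8 carry nothing beyond their ring neighbours. N8 is the atom between the two substituted positions, bonded to both C6 and N7. N1 and N3 make up the rest of the ring, bonded to each other, with N1 next to C6 and N3 next to N7.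

Next, the bonds. Two bonds break in the same step: C6-N1 and N7-N3. These are the two links that tie the pair N1 and N3 to the rest of the ring, so with both gone the ring is open. That pair leaves as a molecule of its own, `[N:1]#[N:3]`. N3-N1 is a ring bond in the tetrazole and a triple bond in that small molecule.

What remains is `CCC(=O)C[C:6]#[N+:8][N-:7]C`. In it, C6, N8 and N7 form an open chain in that order, on the links they already had in the ring. C6-N8 is a ring bond in the tetrazole and is drawn as a triple bond in this product. The formal charges are new as well: the reactant is drawn with none, and this product has a plus on N8 and a minus on N7. Each end of the chain keeps its group, the methylene on C6 and the methyl on N7. The ketone carbonyl and the ethyl group appear in the product just as in the reactant.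

Energies are electronic, at B3LYP-D3(BJ)/def2-SVP in the gas phase, counted from the minimum at the reactant end of the path; how far a bond has come means the share made of its change in Wiberg bond order between the path's two ends. The step has a barrier of 44.2 kcal/mol and a reaction energy of +24.5 kcal/mol. The saddle point in numbers: C6-N1 1.81 Å (bond order 0.52) and N7-N3 2.15 Å (bond order 0.34). The 74 steps of its class, computed alike, have a median of 68% for how far the two breaking bonds have come at the saddle point, and eight of ten lie between 67% and 71%; here it is 68% on the mean: this step lies at that median. Cut in two at their median reaction energy, +20.4 kcal/mol, these steps stand so: the less uphill half has its saddle points at a median of 68%, the other half at 69%: within a point of each other: in this class the two halves do not part; this step is of the more uphill half. Taken class by class, 87 classes computed alike: the classes' saddle points lie at a median of 27% in the third with the most downhill median reaction energies (-107.9 kcal/mol to -31.5 kcal/mol), 39% in the middle third, 51% in the third at the uphill end (-9.5 kcal/mol to +39.7 kcal/mol); this step's class, at +20.4 kcal/mol, belongs to the last third; for related steps textbooks know this direction, the more downhill the earlier the saddle point, as the Hammond postulate. Eight of ten or more of the steps of this step's class keep within 3 points of its median; allow for as much on a next step of the class.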